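`CN(C)c1ccc([C@@H:9]2[CH:5]=[CH:1][CH2:7]2)cc1>>CN(C)c1ccc(/[CH:9]=[CH:5]/[CH:1]=[CH2:7])cc1`

`Fc1c(F)c(F)c([C@@H:9]2[CH:5]=[CH:1][CH2:7]2)c(F)c1F>>Fc1c(F)c(F)c(/[CH:9]=[CH:5]/[CH:1]=[CH2:7])c(F)c1F`

The pair shown is made of two reactions of a single class: each time, from left to right as drawn, an electrocyclic ring opening of a cyclobutene.

Both reactions share one reacting core: four carbons, C9, C5, C1 and C7, joined in a four-membered ring, with one hydrogen on C9. On the left-hand side of the 4-(dimethylamino)phenyl member stands the cyclobutene bearing that aryl group, and on the left-hand side of the pentafluorophenyl member the cyclobutene bearing the other. In each ring, C5 and C1 are the doubly bonded carbons, and C7 is a methylene carbon bonded to C1 and C9. The right-hand side of each member is an open chain of these four carbons in the order C9, C5, C1, C7, ending in a methylene group at C7. In both members C9-C7 breaks, and the ring is gone. C9-C5 rises to a double bond, C1-C7 rises to a double bond, and C5-C1 drops to a single bond. No bond joins two atoms that were unbonded on the left-hand side. C9 is a stereocentre on the left-hand side, and the C9-C5 double bond is drawn trans on the right-hand side. The one group that is changed is the aryl group, bonded on each side directly to C9, an atom whose bonds change. Its dimethylamino group stands on the ring carbon para to the one bonded to C9. The five fluorine atoms occupy the five ring carbons other than that one.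

One definition serves both members: right-hand side less left-hand side, taken between the reactant and the product, each at its lowest located minimum; the same structures, those optimised in the gas phase, are used in both media; the four reaction energies are electronic energies, computed at B3LYP-D3(BJ)/def2-SVP; two reaction energies within 1.0 kcal/mol of each other are too close to call; otherwise the more negative one is named as the lower.

In the gas phase the reaction energy of the 4-(dimethylamino)phenyl member is -18.4 kcal/mol and that of the pentafluorophenyl member -17.0 kcal/mol; the 4-(dimethylamino)phenyl member's reaction energy is the lower of the two, by 1.4 kcal/mol.

The 4-(dimethylamino)phenyl member's reaction energy in a conductor-like polarizable continuum model of acetonitrile amounts to -19.8 kcal/mol, the pentafluorophenyl member's to -17.2 kcal/mol; the difference comes to 2.6 kcal/mol, and the lower value belongs to the 4-(dimethylamino)phenyl member.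

Run the pentafluorophenyl member's reaction forwards and the 4-(dimethylamino)phenyl member's backwards, on paper: the energy of that exchange is the pentafluorophenyl member's reaction energy less the 4-(dimethylamino)phenyl member's.

The 4-(dimethylamino)phenyl member's reaction energy shifts by -1.4 kcal/mol between the gas phase and the conductor-like model of acetonitrile; the pentafluorophenyl member's shifts by -0.2 kcal/mol; the difference reads +1.4 kcal/mol in the gas phase and +2.6 kcal/mol in the conductor-like model of acetonitrile and so changes by 1.2 kcal/mol.

Within the class (177 counted pairs from 120 reactions), signs aside, the median is 0.6 kcal/mol for a reaction energy's shift and 0.3 kcal/mol for a difference's change, and 0.7 kcal/mol bounds the change in eight pairs out of ten; ranking is possible in the gas phase for 114 pairs: in the conductor-like model of acetonitrile the ranking comes out the same in 107, opposite in none, too close to call in 7; this pair was itself counted for the class.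

For a pair of the class that was not counted, take the difference as it stands in the gas phase and use that value in the conductor-like model of acetonitrile: eight pairs out of ten stay within 0.7 kcal/mol; the lower member stays the lower in 107 of 114 pairs that can be ranked; one reaction energy alone shifts by 0.6 kcal/mol in the median, at least double the 0.3 kcal/mol of a difference; whether the continuum model is right in itself, these counts do not say.

The rule, applied to this pair, misses by 1.2 kcal/mol, outside the 0.7 kcal/mol allowed; the ranking is the same both times: the 4-(dimethylamino)phenyl member lies lower in the gas phase and in the conductor-like model of acetonitrile.

How often such an estimate holds was counted on some computed cases of the class; for further cases it may hold less often.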